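`O=[N+]([O-])[C:4]1=[C:3](C(F)(F)F)[C@H:6]2[CH2:5][CH2:8][C@@H:10]1[C:9](Cl)=[CH:7]2`

The bonds that have to break are C6-C5 and C10-C8, in the reaction `O=[N+]([O-])[C:4]1=[C:3](C(F)(F)F)[C@H:6]2[CH2:5][CH2:8][C@@H:10]1[C:9](Cl)=[CH:7]2>>O=[N+]([O-])[c:4]1[cH:10][c:9](Cl)[cH:7][cH:6][c:3]1C(F)(F)F.[CH2:8]=[CH2:5]`. As drawn, from left to right, this step is a retro-Diels-Alder loss of an alkene from a bicyclooctadiene to an arene. The reactant is a bicyclic diene in which C6 and C10, each carrying one hydrogen, are the bridgeheads, joined by three two-carbon bridges. One bridge is the pair of methylene carbons C5 and C8, with C5 on C6 and C8 on C10. The second is the C4-C3 double bond, with C3 on C6 and C4 on C10; C3 carries a trifluoromethyl group and C4 a nitro group, whose nitrogen bears a formal positive charge and one of whose oxygens bears a formal negative charge. The third is the C7-C9 double bond, with C7 on C6 and C9 on C10; C7 carries a hydrogen and C9 a chlorine atom. The product side holds two separate molecules. One is ethene, built from C5 and C8, each with its two hydrogens, and its C8-C5 bond rises to a double bond. The other is a substituted benzene, whose ring of six carbons runs C3, C4, C10, C9, C7, C6. C7-C9 and C4-C3, double in the reactant, are bonds of this ring, as are C6-C7, C6-C3, C9-C10 and C10-C4, single in the reactant. On the ring, the chlorine on C9 stands para to the trifluoromethyl group on C3 and meta to the nitro group on C4. All energies are electronic energies in the gas phase; reaction energies are differences between the separate, relaxed molecules of the two sides; one set of geometries, optimised at B3LYP-D3(BJ)/def2-SVP, serves both levels. This step's reaction energy reads 3.3 kcal/mol at B3LYP-D3(BJ)/def2-SVP and 6.2 kcal/mol at ωB97M-V/def2-TZVP, a shift of +2.9 kcal/mol. In this class, with 174 steps counted, shifts run from +2.5 kcal/mol to +5.3 kcal/mol in eight cases of ten, with a median of +3.6 kcal/mol; among those counted, this step lies inside that span. As to a further step of the class, the class's rule gives that step's reaction energy at ωB97M-V/def2-TZVP as the one at B3LYP-D3(BJ)/def2-SVP plus 3.6 kcal/mol, allowing 1.7 kcal/mol, that span's farthest reach from its median; the margin tells how well the one level can stand in for the other in this class, not how accurate either is. This step by the rule: 3.3 kcal/mol plus 3.6 kcal/mol comes to 6.9 kcal/mol; the calculation at ωB97M-V/def2-TZVP has 6.2 kcal/mol; the difference, 0.7 kcal/mol, is inside the margin; without the median shift the two values lie 2.9 kcal/mol apart.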